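`COc1ccc([CH:8]=[N+:3]=[N-:4])cc1.FC(F)C[C:5]#[CH:7]`

Look at one position: the methylene carbon attached to C5 of the alkyne, and the group that this carbon carries. Four groups are tried there: difluoromethyl, fluoro, trifluoromethoxy and trifluoromethyl. The diazo compound `COc1ccc(C=[N+]=[N-])cc1` is common to all four members.

Here is the difluoromethyl member as drawn: `COc1ccc([CH:8]=[N+:3]=[N-:4])cc1.FC(F)C[C:5]#[CH:7]>>COc1ccc([C@H:8]2[N:3]=[N:4][CH:7]=[C:5]2CC(F)F)cc1`. What do all four share? The diazo carbon C8 meets C5, the inner alkyne carbon, and the terminal nitrogen N4 meets C7, the alkyne carbon that bears hydrogen. Two bonds form, C8-C5 and N4-C7, and a ring closes through C8, N3, N4, C7 and C5. C8-N3 drops to a single bond, and C5-C7 is drawn triple in the alkyne and double in the product. At the transition state of every member, the reacting atoms form a ring of five atoms.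

Now, where does the varied group sit? In every member the methylene stands between it and C5. How do the members sort as drawn? Take the atom bonded to the methylene: it is carbon in `C#CCC(F)F` and `C#CCC(F)(F)F`, oxygen in `C#CCOC(F)(F)F` and fluorine in `C#CCF`.

That leaves two open questions for you. How high is each barrier, and what else changes from member to member along with it?

Unless something else is named, barriers are counted from the separated molecules and given in electronic energy, in the gas phase, at ωB97M-V/def2-TZVP//B3LYP-D3(BJ)/def2-SVP. Set the difluoromethyl member beside the fluoro member, and the barrier in electronic energy above the separated molecules at ωB97M-V/def2-TZVP//B3LYP-D3(BJ)/def2-SVP in the gas phase for the difluoromethyl member, 14.8 kcal/mol, is higher than that for the fluoro member, 13.3 kcal/mol. In the other pair, the barrier in electronic energy above the separated molecules at ωB97M-V/def2-TZVP//B3LYP-D3(BJ)/def2-SVP in the gas phase for the trifluoromethoxy member, 12.8 kcal/mol, is lower than that for the trifluoromethyl member, 13.9 kcal/mol. Over all four members you have a range of 2.0 kcal/mol between the lowest and the highest value of the barrier in electronic energy above the separated molecules at ωB97M-V/def2-TZVP//B3LYP-D3(BJ)/def2-SVP in the gas phase in the series.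

Does the reaction energy go along with the barrier? Ring closure in the calculation comes with a reaction energy for the difluoromethyl member of -55.1 kcal/mol in electronic energy between the separate, relaxed molecules of the two sides at ωB97M-V/def2-TZVP//B3LYP-D3(BJ)/def2-SVP in the gas phase. Beside it stands a reaction energy for the fluoro member of -55.8 kcal/mol in electronic energy between the separate, relaxed molecules of the two sides at ωB97M-V/def2-TZVP//B3LYP-D3(BJ)/def2-SVP in the gas phase. Next comes a reaction energy for the trifluoromethoxy member of -56.4 kcal/mol in electronic energy between the separate, relaxed molecules of the two sides at ωB97M-V/def2-TZVP//B3LYP-D3(BJ)/def2-SVP in the gas phase. The last of the four entries is a reaction energy for the trifluoromethyl member of -55.6 kcal/mol in electronic energy between the separate, relaxed molecules of the two sides at ωB97M-V/def2-TZVP//B3LYP-D3(BJ)/def2-SVP in the gas phase.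

What about the geometry of the saddle points? Look at the two new bonds. The optimised structures have 2.27 Å for C8-C5 and 2.25 Å for N4-C7 at the transition state of the difluoromethyl member, and 2.29 Å for C8-C5 and 2.23 Å for N4-C7 at the transition state of the fluoro member. For the other pair you find 2.29 Å for C8-C5 and 2.23 Å for N4-C7 at the transition state of the trifluoromethoxy member, and 2.28 Å for C8-C5 and 2.25 Å for N4-C7 at the transition state of the trifluoromethyl member.

How far has each new bond come? Here by bond order is meant the Wiberg bond order in the IAO basis, at B3LYP-D3(BJ)/def2-SVP. Take the difluoromethyl member: C8-C5 has made 29% of its change in bond order at the transition state of the difluoromethyl member, and N4-C7 has made 26% of its change in bond order. Now the trifluoromethoxy member: C8-C5 has made 28% of its change in bond order at the transition state of the trifluoromethoxy member, and N4-C7 has made 27% of its change in bond order. Does one bond run ahead of the other in the difluoromethyl member? In the calculation, at the transition state of the difluoromethyl member, C8-C5 and N4-C7 are about equally far along.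

And where on the path do these saddle points stand? The transition state is early in all four members.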